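Which bonds have to be made in `[CH:5]#[N+:1][CH2-:9].C1COC([C:8]#[CH:3])O1>>C1COC([C:8]2=[CH:3][CH:5]=[N:1][CH2:9]2)O1`? The two that form are C5-C3 and C9-C8.

As drawn, from left to right, this step is a 1,3-dipolar cycloaddition of a nitrile ylide to an alkyne.

And which have to be broken? None, as drawn. C3-C8 is a triple bond in the alkyne and a double bond in the product.

What sits at the reacting atoms? In the nitrile ylide, C5 bears one hydrogen and is triple-bonded to N1, which carries the formal positive charge. N1 is singly bonded to C9, a methylene end with the formal negative charge. In the alkyne, C3 is the terminal carbon and bears one hydrogen. C8 bears a five-membered ring of three carbons and two oxygens, joined through the ring carbon that stands between the two oxygens.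

What is new in the product? The new ring is five-membered, with one nitrogen and four carbons, and the formal charges are gone. A double bond joins N1 to C5.

Gas phase, electronic energies, barriers from the complex of the two partners; the geometries come from B3LYP-D3(BJ)/def2-SVP. 11.6 kcal/mol at B3LYP/def2-SVP, 9.7 kcal/mol at B3LYP-D3(BJ)/def2-SVP: this step's barrier moves by -1.9 kcal/mol between the two. The class's own record, 61 steps computed alike: a median move of -1.7 kcal/mol, eight of ten from -2.8 kcal/mol to +0.2 kcal/mol: this step lies inside that span. The steps scatter around the class's median move, -1.7 kcal/mol, by more than its size, so mind the allowance first; for a next step of this class computed alike, add the class's median to its barrier at B3LYP/def2-SVP and allow 1.9 kcal/mol either way for the barrier at B3LYP-D3(BJ)/def2-SVP: of the steps counted, eight of ten or more bear that out. With nothing added this step's barriers at B3LYP/def2-SVP and at B3LYP-D3(BJ)/def2-SVP lie 1.9 kcal/mol apart; the sum with the median is 9.9 kcal/mol, 0.2 kcal/mol the distance left: within the allowance. This step is itself among the 61 steps counted.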